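Which bonds must change in the step `C[N+:1](C)([O-:5])[CH2:9]/[CH:4]=[CH:3]/c1ccoc1>>C[N:1](C)[O:5][C@H:3](c1ccoc1)[CH:4]=[CH2:9]`, and what barrier does the step have? The bond C3-O5 has to be made and the bond C9-N1 has to be broken. As drawn, from left to right, this step is a [2,3]-Meisenheimer rearrangement of an allylic amine oxide. In the reactant, N1 carries a formal positive charge and bears two methyl groups, O5 with a formal negative charge, and the methylene carbon C9. C9 is joined to C4, and C4 is double-bonded to C3, a carbon with one hydrogen and a furan ring, bound through a ring carbon that is not adjacent to the ring oxygen. O5 and C3 are the two ends of the five-atom chain O5, N1, C9, C4, C3. In the product, C3-O5 is the new bond, and C3 now bears O5, the furan ring, C4 and one hydrogen, and is a stereocentre. C4-C9 rises to a double bond, and C9 is a terminal methylene end. C3-C4 drops to a single bond. N1 and O5 carry no formal charge in the product, and O5 links N1 to C3. Both barriers start from the reactant at its lowest located minimum; B3LYP-D3(BJ)/def2-SVP, gas phase, is the level of geometries, harmonic frequencies and energies alike; in this class one molecule passes through the saddle point. To the electronic barrier is added the change in zero-point energy, the energy that a molecule's vibrations keep even at absolute zero. A barrier of 10.1 kcal/mol with zero-point energy stands beside this step's electronic barrier of 11.8 kcal/mol: the correction is -1.7 kcal/mol. 91 steps of the class are counted: their median correction is -1.5 kcal/mol, and four of five run from -1.9 kcal/mol to -0.9 kcal/mol; this step's correction lies inside that range. On a further step of the class take 1.5 kcal/mol off the electronic barrier and keep a margin of 0.6 kcal/mol: that held in at least four of five counted steps. What the median correction gives here, 10.3 kcal/mol, misses the computed 10.1 kcal/mol by 0.2 kcal/mol: inside the margin. B3LYP-D3(BJ)/def2-SVP puts this step's electronic barrier too low: on the same geometries ωB97M-V/def2-TZVP gives 23.6 kcal/mol.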